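Start with the drawing. The reactant `C[c:3]1[n:8][nH][c:5](C)[c:1]1O` is a five-membered ring holding two neighbouring nitrogens and three carbons. C3 and C5 each carry a methyl group, and C1, the carbon between them, carries a hydroxyl group. N8 is the ring nitrogen that bears no hydrogen, and it is bonded to C3. The other nitrogen has the hydrogen and is bonded to C5.

The product `CC1=C(O)[C@@]2(C)NN12` keeps every atom and every substituent where it was, but the skeleton is now bicyclic. With labels the change is `C[c:3]1[n:8][nH][c:5](C)[c:1]1O>>C[C:3]1=[C:1](O)[C@@:5]2(C)N[N:8]12`. C5-N8 forms across the ring. C5, N8 and the nitrogen that carries the hydrogen then make a three-membered ring, and C5 becomes a carbon with four single bonds: to its methyl group, to C1 and to both nitrogens. The remaining four atoms, C1, C3, N8 and C5, make a four-membered ring that shares the new bond with the small one. In the product the only double bond sits between C1 and C3, and C1 still carries the hydroxyl group. The other ring bonds are redrawn accordingly: C1-C5 drops to a single bond, and C3-N8 drops to a single bond.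

So one new bond is made and nothing leaves. What is open? How long is the link between C5 and N8 at the start of the stretch where the bonds change, and what does the molecule cost there? Where on that stretch is the top? How high is it? And what is left of the climb once the new bond is close to its final length?

Two conventions are needed for the walk. For the energies, unless something else is named, an energy here is an electronic energy at B3LYP-D3(BJ)/def2-SVP in the gas phase, and a barrier is counted from the minimum at the reactant end of the path. For the bonding, charges are IAO charges and bond orders are Wiberg bond orders in the IAO basis.

Look at C5 and N8 at the reactant end of the stretch, the two atoms that have to meet across the ring. The calculation gives the following: 3% into the stretch of the path in which the bonds change, the electronic energy at B3LYP-D3(BJ)/def2-SVP in the gas phase stands at 106.0 kcal/mol above the minimum at the reactant end of the path; C5-N8 is 2.00 Å long (bond order 0.23).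

Next comes the question of where the top lies. According to the calculation, the transition state lies at 19% of the stretch of the path in which the bonds change. Its height comes out as a 108.9 kcal/mol barrier in electronic energy above the minimum at the reactant end of the path at B3LYP-D3(BJ)/def2-SVP in the gas phase. A second energy on the same geometries gives a 103.4 kcal/mol barrier in electronic energy above the minimum at the reactant end of the path at ωB97M-V/def2-TZVP//B3LYP-D3(BJ)/def2-SVP in the gas phase.

How does the change of the new bond sit on the stretch? By the calculation, C5-N8 reaches half of its change at 29% of the stretch of the path in which the bonds change.

Now move on toward the bicyclic product and look at the same pair of atoms again, and at the energy of the molecule there. The calculation finds that 79% into the stretch of the path in which the bonds change, the electronic energy at B3LYP-D3(BJ)/def2-SVP in the gas phase stands at 93.9 kcal/mol above the minimum at the reactant end of the path; C5-N8 is 1.65 Å long (bond order 0.85).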